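In `[CH:6]#[N+:3][S-:9]` the reacting ends are C6, which bears one hydrogen, and S9, which bears no further group, with N3 standing between them. In `[CH2:2]=[CH2:4]` C2 and C4 carry two hydrogens each and nothing else. Two bonds form, C6-C2 and S9-C4, and these close the five-membered ring of `[CH:6]1=[N:3][S:9][CH2:4][CH2:2]1`. C2-C4 drops to a single bond, and C6-N3 is drawn as a double bond in that ring.

The forecaster reasoned that the barrier would depend on how far the dipole must bend and how well its frontier orbitals overlap the alkene pi system. It thought that the large, polarizable sulfur should make the dipole easy to bend and should keep the orbital gap to the alkene small. A low barrier for a cycloaddition would then be expected. The forecaster argued that two pi bonds would be traded for two sigma bonds. It expected the high-energy dipole to release a great deal of energy on closing the ring.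

For the numbers, what follows is electronic energy at ωB97M-V/def2-TZVP on geometries from B3LYP-D3(BJ)/def2-SVP in the gas phase wherever nothing else is named, with each barrier counted from the separated molecules. The calculation finds a barrier in electronic energy above the separated molecules at ωB97M-V/def2-TZVP//B3LYP-D3(BJ)/def2-SVP in the gas phase that comes to 7.7 kcal/mol. The blind forecast of 10.0 kcal/mol for the barrier in electronic energy above the separated molecules at ωB97M-V/def2-TZVP//B3LYP-D3(BJ)/def2-SVP in the gas phase came out 2.3 kcal/mol too high. Over the whole step the calculation arrives at a reaction energy in electronic energy between the separate, relaxed molecules of the two sides at ωB97M-V/def2-TZVP//B3LYP-D3(BJ)/def2-SVP in the gas phase that comes to -54.7 kcal/mol. The blind forecast of -46.0 kcal/mol for the reaction energy in electronic energy between the separate, relaxed molecules of the two sides at ωB97M-V/def2-TZVP//B3LYP-D3(BJ)/def2-SVP in the gas phase came out 8.7 kcal/mol too high.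

The reactant end offers a second starting point, with a barrier in electronic energy above the complex of the two partners at ωB97M-V/def2-TZVP//B3LYP-D3(BJ)/def2-SVP in the gas phase that comes to 9.9 kcal/mol. Counted from the complex of the two partners the barrier in electronic energy at B3LYP-D3(BJ)/def2-SVP in the gas phase is 3.1 kcal/mol higher than counted from the separated molecules. The depth of the complex is no sharp number here: in a double-zeta basis close partners borrow each other's basis functions, and that lowers both the complex and the transition state by a few kcal/mol against the separated molecules.

Next the geometries stay and the method changes. With the saddle point and the minima on both sides kept as optimised at B3LYP-D3(BJ)/def2-SVP, the barrier in electronic energy above the separated molecules in the gas phase comes to 3.4 kcal/mol at B3LYP-D3(BJ)/def2-SVP, 5.0 kcal/mol at B3LYP-D3(BJ)/def2-TZVP, 6.8 kcal/mol at ωB97X-D/def2-SVP and 7.7 kcal/mol at ωB97M-V/def2-TZVP. Two of these steps can be taken singly. Set against B3LYP-D3(BJ)/def2-SVP, B3LYP-D3(BJ)/def2-TZVP//B3LYP-D3(BJ)/def2-SVP raises the barrier, counted from the separated molecules, by 1.6 kcal/mol, both in electronic energy in the gas phase. In the same way, set against B3LYP-D3(BJ)/def2-SVP, ωB97X-D/def2-SVP//B3LYP-D3(BJ)/def2-SVP raises the barrier, counted from the separated molecules, by 3.4 kcal/mol, both in electronic energy in the gas phase.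

The remaining variation is the medium. For acetonitrile, going from the gas phase to a conductor-like polarizable continuum model of acetonitrile at B3LYP-D3(BJ)/def2-SVP, in electronic energy, raises the barrier, counted from the separated molecules, by 2.4 kcal/mol. Likewise, going from the gas phase to the SMD (solvation model based on density) continuum model of acetonitrile at B3LYP-D3(BJ)/def2-SVP, in electronic energy, raises the barrier, counted from the separated molecules, by 1.7 kcal/mol. For toluene, going from the gas phase to a conductor-like polarizable continuum model of toluene at B3LYP-D3(BJ)/def2-SVP, in electronic energy, raises the barrier, counted from the separated molecules, by 1.3 kcal/mol. Finally, going from the gas phase to the SMD (solvation model based on density) continuum model of toluene at B3LYP-D3(BJ)/def2-SVP, in electronic energy, moves the barrier, counted from the separated molecules, by 0.8 kcal/mol, which counts as about the same.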